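What can be read off the drawing alone? The reactant `[H]/N=[C:4]([C:7](C)=[CH:2][CH3:6])\[CH:8]=N\[H]` carries two imine groups side by side: C4 is an imine carbon, and its neighbour C8 is the carbon of a second imine with one hydrogen of its own. C4 is also bonded to C7, which bears a methyl group and is doubly bonded to C2. C2 in turn carries the methyl carbon C6, and H6 is one of the hydrogens on C6. The products are `C[C:7]([CH:2]=[CH2:6])=[C:4]=N` and `N=[CH2:8]`.

Which bonds have to change to get there? C8-H6 forms. C6-H6 breaks, and C4-C8 breaks too. C6-C2 rises to a double bond, C7-C2 drops to a single bond, and C4-C7 rises to a double bond. At the transition state the reacting atoms form a ring of six.

What would one expect without a number in hand? The forecaster reasoned that a carbon-carbon bond and an allylic bond to hydrogen must be paid for at once, and it expected the product pair to lie above the reactant in energy. The barrier should then fall in the range that the forecaster thought typical of thermal fragmentations of this cyclic sort. The forecaster argued that the hydrogen is light and that C8 should take it up readily, so C6-H6 was expected to change before C4-C8. The forecaster judged that the saddle point should be central, since it pictured the heavy-atom bond as only partly broken there. It expected one saddle with a continuous descent on each side, so the path should run in one stage.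

Before any energy is quoted, what do the energies refer to? Here the level is B3LYP-D3(BJ)/def2-SVP in the gas phase and the energies are given in electronic energy, unless something else is named; a barrier is counted from the minimum at the reactant end of the path. And what does a bond order mean in what comes next? Throughout, the bond orders are of Wiberg's kind, in the IAO basis.

Where do H6 and the two imine carbons stand near the start of the path? The calculation finds that at 3% of the stretch of the path in which the bonds change the electronic energy at B3LYP-D3(BJ)/def2-SVP in the gas phase is 16.3 kcal/mol above the minimum at the reactant end of the path, with C8-H6 at 1.96 Å (bond order 0.04), C6-H6 at 1.10 Å (0.90), C4-C8 at 1.61 Å (0.92).

How high is the top? The path passes over a barrier of 63.5 kcal/mol in electronic energy above the minimum at the reactant end of the path at B3LYP-D3(BJ)/def2-SVP in the gas phase. A second functional on the same geometry yields a barrier of 71.3 kcal/mol in electronic energy above the minimum at the reactant end of the path at ωB97M-V/def2-TZVP//B3LYP-D3(BJ)/def2-SVP in the gas phase. On the height, the blind forecast of 43.0 kcal/mol for the barrier in electronic energy above the minimum at the reactant end of the path at B3LYP-D3(BJ)/def2-SVP in the gas phase came out 20.5 kcal/mol too low.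

Where on the path does that top lie? In the computed path the transition state comes at 47% of the stretch of the path in which the bonds change. As to its character: the blind forecast that the transition state would be central does not hold: judged by how far the bond changes have come, the transition state is late.

What has to be known about the hydrogen is whether its two bonds are exchanged in one motion. The bond orders show that along the path C6-H6 and C8-H6 change together. The question that remains is how the hydrogen transfer relates to the bond between the imine carbons. Turning to that sequence, the blind forecast that C6-H6 would change before C4-C8 along the path stays open: the calculation does not settle it.

Is there any pause on the way? The forecast that the path would run in one stage holds: the path has a single stage.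

What is left to look at is the product end, where H6 sits on its new carbon and the two fragments draw apart: at 97% of the stretch of the path in which the bonds change the electronic energy at B3LYP-D3(BJ)/def2-SVP in the gas phase is 45.3 kcal/mol above the minimum at the reactant end of the path, with C8-H6 at 1.09 Å (bond order 0.89), C6-H6 at 2.04 Å (0.04), C4-C8 at 2.34 Å (0.09).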